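Question: how does the rearrangement `C[C@@:2](C(F)F)([CH2:7][CH:4]=[CH2:6])[CH:5]=[CH2:8]>>C/[C:2](C(F)F)=[CH:5]\[CH2:8][CH2:6][CH:4]=[CH2:7]` run along its path, where does its transition state lie, and how high is its barrier?

Start with the groups as drawn in the reactant `C[C@@:2](C(F)F)([CH2:7][CH:4]=[CH2:6])[CH:5]=[CH2:8]`. C2 carries four carbon substituents: a methyl group, a difluoromethyl group, the vinyl arm that begins at C5 and ends at C8, and the allyl arm that begins at C7 and runs through C4 to C6. C6 and C8 are both unsubstituted methylene ends of double bonds. C7 is a saturated methylene group between C2 and C4.

Now the bonds. C6-C8 forms. C7-C2 breaks. C4-C7 rises to a double bond, and C2-C5 rises to a double bond. C6-C4 drops to a single bond, and C5-C8 drops to a single bond. The product is `C/[C:2](C(F)F)=[CH:5]\[CH2:8][CH2:6][CH:4]=[CH2:7]`, in which C2 has become one end of a double bond that still bears the methyl and difluoromethyl groups. At the transition state the reacting atoms form a ring of six atoms in a chair shape.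

What would one expect from the structures alone? The forecaster reasoned that no intermediate can be written for electrons that reorganise around a six-membered loop, so that the path should run in one stage; that premise is mistaken, since a cyclohexanediyl diradical can be written for this rearrangement. The forecaster thought that the fully substituted C2 leaves the breaking bond weak. It reasoned that the centre left at C2 would be stabilised by its substituents and the neighbouring alkene. The new bond was thought to get no special help, since it joins two unsubstituted ends, so the breaking should come before the forming. The forecaster judged that the cyclic reorganisation should keep the transition state central. For the barrier, the forecaster assumed the value of the unsubstituted parent rearrangement and expected the two substituents on the breaking carbon to take something off it.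

Two conventions come before the numbers. For the energies, the level is B3LYP-D3(BJ)/def2-SVP in the gas phase and the energies are given in electronic energy, unless something else is named; a barrier is counted from the minimum at the reactant end of the path. For the bonds, bond orders are Wiberg bond orders in the IAO basis.

Follow the path from the reactant end and watch the two sigma bonds of the ring. On the way up, at 26% of the stretch of the path in which the bonds change the electronic energy at B3LYP-D3(BJ)/def2-SVP in the gas phase is 22.0 kcal/mol above the minimum at the reactant end of the path, with C6-C8 at 2.37 Å (bond order 0.16), C7-C2 at 1.84 Å (0.76). Where is the top? The transition state lies at 51% of the stretch of the path in which the bonds change. On that location, the blind forecast that the transition state would be central holds: judged by how far the bond changes have come, the transition state is central. The next thing to look at is the same pair of bonds on the product side. There, at 77% of the stretch of the path in which the bonds change the electronic energy at B3LYP-D3(BJ)/def2-SVP in the gas phase is 21.6 kcal/mol above the minimum at the reactant end of the path, with C6-C8 at 1.83 Å (bond order 0.79), C7-C2 at 2.35 Å (0.16).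

Do the bonds change in a single sweep? The blind forecast that the path would run in one stage holds: along the path the bonds change in one stage. Now the sequence of the two sigma bonds. C7-C2 reaches half of its change at 48% of the stretch of the path in which the bonds change, and C6-C8 reaches half of its change at 54% of that stretch. The blind forecast that C7-C2 would change before C6-C8 along the path has the numbers leaning in its favour: they put C7-C2 ahead, though not by enough on every measure for a firm call.

Last, the height of the climb. The path itself has a 30.5 kcal/mol barrier in electronic energy above the minimum at the reactant end of the path at B3LYP-D3(BJ)/def2-SVP in the gas phase. On the same geometries the second method yields a 37.7 kcal/mol barrier in electronic energy above the minimum at the reactant end of the path at ωB97M-V/def2-TZVP//B3LYP-D3(BJ)/def2-SVP in the gas phase. As for the number put forward in advance, the blind forecast of 30.0 kcal/mol for the barrier in electronic energy above the minimum at the reactant end of the path at B3LYP-D3(BJ)/def2-SVP in the gas phase came out 0.5 kcal/mol too low, which counts as a hit.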